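The forecaster thought first of the ring, and of what the step would cost it. The step as drawn is this: `CCC[c:9]1[c:10]([O:1][CH2:3][CH:4]=[CH2:11])[cH:12]c[cH:8][cH:5]1>>CCC[C@@:9]1([CH2:11][CH:4]=[CH2:3])[C:10](=[O:1])[CH:12]=C[CH:8]=[CH:5]1`.

The step drawn here, read from left to right, is a Claisen-type [3,3]-sigmatropic rearrangement of an allyl vinyl or allyl aryl ether, sulfide or amine.

Which bonds have to change? On the left, a benzene ring carries a propyl group on C9 and an oxygen, O1, on the neighbouring carbon C10. An allyl chain runs from O1 through C3 and C4 to the end carbon C11. On the right, C9 holds both the propyl group and the allyl chain, now joined through C11, and C10 carries O1 as a carbonyl oxygen. C9-C11 forms and O1-C3 breaks, in the same step. C10-O1 rises to a double bond, C3-C4 rises to a double bond, and C4-C11 drops to a single bond. The six atoms O1, C3, C4, C11, C9 and C10 form the ring of the transition state, and they lie roughly as in the boat form of cyclohexane.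

How high would the climb be? The forecaster reasoned that giving up the aromatic ring would cost much more than the same shift in a plain allyl vinyl ether. It reasoned that the boat shape would add a further cost through eclipsing between C11 and the ring. It expected a third cost at C9, which would change from a trigonal aromatic carbon to a quaternary one.

What would the two bonds look like at the top? The forecaster pictured C11 meeting resistance at C9. It reasoned that the propyl group would enlarge the forming distance. It inferred that O1-C3 would be stretched a good way while C9-C11 would still be long. The forecaster judged that the transition state would be central.

Now the height. Unless the sentence names something else, read every energy as free energy (harmonic, 1 atm) at ωB97X-D/def2-TZVP on geometries from B3LYP-D3(BJ)/def2-SVP in the gas phase and every barrier as measured from the reactant at its lowest located minimum. The path meets a barrier of 44.3 kcal/mol above the reactant at its lowest located minimum, in free energy (harmonic, 1 atm) at ωB97X-D/def2-TZVP//B3LYP-D3(BJ)/def2-SVP in the gas phase. The blind forecast of 38.0 kcal/mol for the barrier in free energy (harmonic, 1 atm) above the reactant at its lowest located minimum at ωB97X-D/def2-TZVP//B3LYP-D3(BJ)/def2-SVP in the gas phase was 6.3 kcal/mol too low. The second energy of the step is a reaction energy that comes to 8.7 kcal/mol between the reactant and the product, each at its lowest located minimum, in free energy (harmonic, 1 atm) at ωB97X-D/def2-TZVP//B3LYP-D3(BJ)/def2-SVP in the gas phase.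

How long are the two bonds at the saddle point? The breaking bond starts as O1-C3 at 1.43 Å at the reactant end of the path. The optimised saddle point has O1-C3 at 2.28 Å at the transition state. The forecast of 2.05 Å for O1-C3 was 0.23 Å too short. For the forming bond, the same structure shows C9-C11 at 2.33 Å. The forecast of 2.28 Å for C9-C11 was 0.05 Å too short, which counts as a hit. The path ends with C9-C11 at 1.58 Å at the product end of the path.

Does anything stand between the two ends? The path has a single stage.

What moves at the saddle point? The structure there has a single imaginary frequency of 285i cm-1. C9-C11 makes up 53% of the stretching of the two forming and breaking bonds in the imaginary mode, and O1-C3 makes up 47% of the stretching of the two forming and breaking bonds in the imaginary mode.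

What has become of the neighbouring bonds? Bond orders are Wiberg bond orders in the IAO basis and charges are IAO charges, at B3LYP-D3(BJ)/def2-SVP. On the chain and at the oxygen, the saddle point has C10-O1 with a bond order of 1.48 at the transition state, C3-C4 with a bond order of 1.55 and C4-C11 with a bond order of 1.42. In the carbon ring stand C9-C10 with a bond order of 1.14, C5-C9 with a bond order of 1.26 and C10-C12 with a bond order of 1.18. Further round that ring comes C8-C5 with a bond order of 1.57.

How do the charges stand at the two ends of the breaking bond? The path starts with O1 with a charge of -0.38 e at the reactant end of the path and C3 with a charge of -0.04 e. The saddle point then has O1 with a charge of -0.47 e at the transition state and C3 with a charge of -0.17 e.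

Where does the saddle point stand on the path? The two bonds themselves appear there as C9-C11 with a bond order of 0.31 and O1-C3 with a bond order of 0.22. C9-C11 stands at 34% of its change in bond order, and O1-C3 stands at 77% of its change in bond order. Along the path C9-C11 lags behind O1-C3. The two forming and breaking bonds have made 55% of their change in bond order on average at the transition state, with a synchronicity of 0.61 at the transition state. The blind forecast that the transition state would be central holds: the saddle point is central.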